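`CC[N+:6](=[CH2:8])[O-:3].C/[CH:5]=[CH:2]/C`

Around the reacting atoms, as drawn: an ethyl group on N6, a methylene end at C8, O3 bonded to N6 alone, and one methyl group on each of C5 and C2. The reaction: `CC[N+:6](=[CH2:8])[O-:3].C/[CH:5]=[CH:2]/C>>CC[N:6]1[CH2:8][C@@H:5](C)[C@H:2](C)[O:3]1`. The step drawn here, read from left to right, is a 1,3-dipolar cycloaddition of a nitrone to an alkene.

Left side, the nitrone: N6 bears a formal plus charge and is double-bonded to C8, while O3 bears a formal minus charge. The alkene is a chain of four carbons with the C5-C2 double bond in the middle and its two methyl groups drawn trans across it. Right side, one neutral molecule: a saturated ring of five atoms, running O3, N6, C8, C5, C2 and back to O3. C8-C5 is a new bond, and O3-C2 is a new bond. C8-N6 drops to a single bond, and C5-C2 drops to a single bond. C5 and C2 are stereocentres as drawn.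

One set of geometries, optimised at B3LYP-D3(BJ)/def2-SVP, serves both levels; each reaction energy is taken between the separate, relaxed molecules of the two sides; the energies are electronic, in the gas phase. From B3LYP-D3(BJ)/def2-SVP to B3LYP-D3(BJ)/def2-TZVP this step's reaction energy goes from -31.3 kcal/mol to -24.9 kcal/mol: the reaction energy shifts by +6.4 kcal/mol. Over 482 counted steps of this class, the shift has a median of +7.3 kcal/mol, eight of ten from +6.2 kcal/mol to +8.4 kcal/mol; this step is among those counted and lies inside that span. For a further step in this class, the reaction energy at B3LYP-D3(BJ)/def2-TZVP is estimated as the one at B3LYP-D3(BJ)/def2-SVP plus 7.3 kcal/mol, with a margin of 1.1 kcal/mol (how far the span above reaches from its median); it is the shift's spread that the margin measures: how near either level comes to the true value is another matter. For this step the rule yields -31.3 kcal/mol plus 7.3 kcal/mol, that is -24.0 kcal/mol; the calculation at B3LYP-D3(BJ)/def2-TZVP has -24.9 kcal/mol; the difference, 0.9 kcal/mol, is inside the margin. This step's reaction energy is better taken from ωB97M-V/def2-TZVP, which on the same geometries gives -35.7 kcal/mol.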